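`C[CH:8]=[N+:3]=[N-:4].C[C:7](C)=[CH:5]C1OCCO1`

Note to self: the ring in which the bonds change has five atoms at the saddle point, C8, N3, N4, C5 and C7, and it comes from this reaction: `C[CH:8]=[N+:3]=[N-:4].C[C:7](C)=[CH:5]C1OCCO1>>C[C@H:8]1[N:3]=[N:4][C@@H:5](C2OCCO2)[C:7]1(C)C`.

On the left, C8 carries a methyl group and one hydrogen and is joined to N3, which bears the formal plus charge; N4, at the end of the chain, bears the formal minus charge. On the right, C7 carries two methyl groups and is double-bonded to C5, and C5 carries a hydrogen and a ring with two oxygen atoms.

As drawn, from left to right, this step is a 1,3-dipolar cycloaddition of a diazo compound to an alkene.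

Reading the two sides: C8-C7 forms, and N4-C5 forms. C8-N3 drops to a single bond. C7-C5 drops to a single bond. The drawn product is a five-membered ring with its two nitrogen atoms side by side.

The saddle point and the minima on both sides were optimised at B3LYP-D3(BJ)/def2-SVP, and every other level in these notes is a single point on those geometries. Questions for later me: how high is the barrier at the optimisation level, what do the other two levels give for this same saddle point, and how far does each one sit from the first number?

Unless the sentence names something else, read every energy as electronic energy at B3LYP-D3(BJ)/def2-SVP in the gas phase and every barrier as measured from the separated molecules.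

Start with the barrier. To reach the saddle point, the calculation gives a 10.5 kcal/mol barrier at B3LYP-D3(BJ)/def2-SVP in the gas phase, in electronic energy, above the separated molecules. Next comes a 14.8 kcal/mol barrier at PBE0-D3(BJ)/def2-TZVP//B3LYP-D3(BJ)/def2-SVP in the gas phase, in electronic energy, above the separated molecules. Third in line stands an 18.6 kcal/mol barrier at ωB97X-D/def2-TZVP//B3LYP-D3(BJ)/def2-SVP in the gas phase, in electronic energy, above the separated molecules.

Now the reaction energies, in the same order of levels. The step as a whole comes to a reaction energy of -36.4 kcal/mol at B3LYP-D3(BJ)/def2-SVP in the gas phase, in electronic energy, between the separate, relaxed molecules of the two sides. Next stands a reaction energy of -38.7 kcal/mol at PBE0-D3(BJ)/def2-TZVP//B3LYP-D3(BJ)/def2-SVP in the gas phase, in electronic energy, between the separate, relaxed molecules of the two sides. Third in line is a reaction energy of -37.6 kcal/mol at ωB97X-D/def2-TZVP//B3LYP-D3(BJ)/def2-SVP in the gas phase, in electronic energy, between the separate, relaxed molecules of the two sides.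

Back to the barrier, for the distance of each single point from the optimisation level. For the first single point, from B3LYP-D3(BJ)/def2-SVP to PBE0-D3(BJ)/def2-TZVP//B3LYP-D3(BJ)/def2-SVP the barrier, counted from the separated molecules, rises by 4.3 kcal/mol; both barriers are in electronic energy in the gas phase. For the second, from B3LYP-D3(BJ)/def2-SVP to ωB97X-D/def2-TZVP//B3LYP-D3(BJ)/def2-SVP the barrier, counted from the separated molecules, rises by 8.1 kcal/mol; both barriers are in electronic energy in the gas phase.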